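Notes on this one, for later. Start with the drawing: `COC(=O)[C:6](C)=[N+:8]=[N-:2].C[C:1]#[C:7]c1ccoc1>>COC(=O)[C@@:6]1(C)[N:8]=[N:2][C:1](C)=[C:7]1c1ccoc1`. C6 carries a methyl group and a methyl ester, and it is bonded to N8, with N2 at the end of the chain. On the other partner, C1 carries a methyl group, C7 carries a furan ring, and the triple bond joins the two. The step drawn here, read from left to right, is a 1,3-dipolar cycloaddition of a diazo compound to an alkyne. C6-C7 forms and N2-C1 forms, which closes a ring of five atoms: C6, N8, N2, C1 and C7. In the drawn product, C6-N8 has dropped to a single bond and C7-C1 to a double bond.

The forecaster reasoned that the ester on C6 would pull electron density out of the dipole. It reasoned that the furan ring on C7 would donate into the alkyne and polarize it. The forecaster judged that this pairing should keep the barrier down for an alkyne partner. It expected the methyl group on C6 to raise the barrier a little. For the overall energy, the forecaster reasoned that trading two pi bonds for two sigma bonds should release a lot. It expected a loss of conjugation between the furan ring and the alkyne to temper that gain, but that premise was mistaken: in the drawn product, the furan ring stays conjugated with the C7-C1 double bond.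

Now the climb itself. Here the level is ωB97M-V/def2-TZVP//B3LYP-D3(BJ)/def2-SVP in the gas phase, energies are told in electronic energy and a barrier is measured from the separated molecules, save where something else is named. The calculation gives a 19.6 kcal/mol barrier at ωB97M-V/def2-TZVP//B3LYP-D3(BJ)/def2-SVP in the gas phase, in electronic energy, above the separated molecules. The blind forecast of 20.5 kcal/mol for the barrier in electronic energy above the separated molecules at ωB97M-V/def2-TZVP//B3LYP-D3(BJ)/def2-SVP in the gas phase was 0.9 kcal/mol too high, which counts as a hit.

Next, same structures, other levels. On the geometries optimised at B3LYP-D3(BJ)/def2-SVP, the saddle point's and those of the minima on both sides, the barrier in electronic energy above the separated molecules in the gas phase comes to 15.4 kcal/mol at B3LYP-D3(BJ)/def2-SVP, 18.6 kcal/mol at M06-2X/6-31G(d), 15.3 kcal/mol at PBE0-D3(BJ)/def2-SVP, 20.3 kcal/mol at ωB97X-D/6-311+G(d,p) and 19.6 kcal/mol at ωB97M-V/def2-TZVP. Now the shifts, one level at a time. To begin with, in electronic energy in the gas phase, the change from B3LYP-D3(BJ)/def2-SVP to PBE0-D3(BJ)/def2-SVP//B3LYP-D3(BJ)/def2-SVP moves the barrier, counted from the separated molecules, by 0.1 kcal/mol: the two values count as about the same. Next, in electronic energy in the gas phase, the change from B3LYP-D3(BJ)/def2-SVP to M06-2X/6-31G(d)//B3LYP-D3(BJ)/def2-SVP raises the barrier, counted from the separated molecules, by 3.2 kcal/mol. And for the third, in electronic energy in the gas phase, the change from B3LYP-D3(BJ)/def2-SVP to ωB97X-D/6-311+G(d,p)//B3LYP-D3(BJ)/def2-SVP raises the barrier, counted from the separated molecules, by 4.9 kcal/mol.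

Solvent comes last, with two continuum models for each of two solvents. In the first pair, going from the gas phase to a conductor-like polarizable continuum model of acetonitrile at B3LYP-D3(BJ)/def2-SVP, in electronic energy, raises the barrier, counted from the separated molecules, by 1.6 kcal/mol. Its partner model reads alike in form: going from the gas phase to the SMD (solvation model based on density) continuum model of acetonitrile at B3LYP-D3(BJ)/def2-SVP, in electronic energy, raises the barrier, counted from the separated molecules, by 1.5 kcal/mol. Over to the other solvent, going from the gas phase to a conductor-like polarizable continuum model of toluene at B3LYP-D3(BJ)/def2-SVP, in electronic energy, moves the barrier, counted from the separated molecules, by 0.9 kcal/mol: the two values count as about the same. Likewise, going from the gas phase to the SMD (solvation model based on density) continuum model of toluene at B3LYP-D3(BJ)/def2-SVP, in electronic energy, raises the barrier, counted from the separated molecules, by 1.4 kcal/mol.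

Where does the step lead? The path ends with a reaction energy of -43.4 kcal/mol at ωB97M-V/def2-TZVP//B3LYP-D3(BJ)/def2-SVP in the gas phase, in electronic energy, between the minima at the two ends of the path. The geometry's own level has a reaction energy of -37.5 kcal/mol at B3LYP-D3(BJ)/def2-SVP in the gas phase, in electronic energy, between the minima at the two ends of the path. The separated sides have a reaction energy of -50.9 kcal/mol at ωB97M-V/def2-TZVP//B3LYP-D3(BJ)/def2-SVP in the gas phase, in electronic energy, between the separate, relaxed molecules of the two sides. The blind forecast of -36.0 kcal/mol for the reaction energy in electronic energy between the separate, relaxed molecules of the two sides at ωB97M-V/def2-TZVP//B3LYP-D3(BJ)/def2-SVP in the gas phase was 14.9 kcal/mol too high.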